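`N#CC[N:2]=[N+:1]=[N-:9].CC/[CH:5]=[CH:6]/C=O>>CC[C@@H:5]1[N:2](CC#N)[N:1]=[N:9][C@H:6]1C=O`

`C[N:2]=[N+:1]=[N-:9].CC/[CH:5]=[CH:6]/C=O>>CC[C@H:5]1[N:2](C)[N:1]=[N:9][C@@H:6]1C=O`

The two reactions drawn here belong to one class: read from left to right, each is a 1,3-dipolar cycloaddition of an azide to an alkene.

The single change between the two structures stands on N2: the cyanomethyl member carries a cyanomethyl group there, a methylene bearing a cyano group, and the methyl member carries a methyl group. N2 is an end atom of the azide and gains a bond in the reaction, so the changed group sits directly on a reacting atom. Each azide is a row of three nitrogens, N2, N1 and N9, with a formal positive charge on N1 and a formal negative charge on N9. The partner in both members is the same unsaturated aldehyde, whose double bond C5-C6 bears an ethyl group on C5 and the aldehyde group on C6. Two bonds form in each reaction, N2-C5 and N9-C6, and no bond breaks; N2-N1 drops to a single bond and C5-C6 drops to a single bond. Each product is a triazoline, a ring of five atoms running N2, N1, N9, C6, C5, with a double bond between N1 and N9 and no formal charges. In it N2 keeps its group, C5 holds the ethyl group, C6 holds the aldehyde group, and C5 and C6 are stereocentres.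

The barriers are told in electronic energy, in the gas phase; the zero of both barriers is the separated molecules; the energies at both levels rest on the geometries optimised at B3LYP-D3(BJ)/def2-SVP; which barrier is the lower is said only for gaps over 1.0 kcal/mol. At B3LYP/def2-SVP the barrier is 18.8 kcal/mol for the cyanomethyl member and 17.6 kcal/mol for the methyl member, a gap of 1.2 kcal/mol with the methyl member as the lower. At B3LYP-D3(BJ)/def2-SVP the calculation gives 11.0 kcal/mol for the cyanomethyl member and 10.6 kcal/mol for the methyl member; with 0.4 kcal/mol between the two, the barriers are too close to call. Going from B3LYP/def2-SVP to B3LYP-D3(BJ)/def2-SVP, the barrier of the cyanomethyl member moves by -7.8 kcal/mol, that of the methyl member by -7.0 kcal/mol; the gap between the two, counted as the methyl member's barrier less the cyanomethyl member's, changes from -1.2 kcal/mol to -0.4 kcal/mol, by 0.8 kcal/mol. Taking the counted pairs of the class together, 490 pairs of 505 reactions, a gap moves by 0.6 kcal/mol in the median where a barrier moves by 7.5 kcal/mol (sizes alone), and by 1.3 kcal/mol or less in eight pairs of ten; of the 267 pairs whose gap is called at B3LYP/def2-SVP, the order is kept at B3LYP-D3(BJ)/def2-SVP by 218, turned round by 1 and too close to call for 48; the count holds this pair too. For a further pair of this class, take the gap at B3LYP/def2-SVP as the estimate of the gap at B3LYP-D3(BJ)/def2-SVP, usually to within 1.3 kcal/mol; a barrier by itself moves by 7.5 kcal/mol in the median, at least twice as far as a gap (0.6 kcal/mol); these numbers are on the change of level alone, not on how true either level is. The gap of this pair moves by 0.8 kcal/mol, which lies within the 1.3 kcal/mol of eight in ten; the order of the two is called at B3LYP/def2-SVP and too close to call at B3LYP-D3(BJ)/def2-SVP.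

How often such an estimate holds was counted on some computed cases of the class; for further cases it may hold less often.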